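A forecaster meeting this pair of structures would first pick out a conjugated four-carbon unit and, at the far end of an ether tether, a terminal alkene. The step as drawn is `c1ccc([C:1](/[CH:3]=[CH:5]/COC[CH:8]=[CH2:4])=[CH2:7])nc1>>c1ccc([C:1]2=[CH:3][C@H:5]3COC[C@@H:8]3[CH2:4][CH2:7]2)nc1`. The step drawn here, read from left to right, is an intramolecular Diels-Alder reaction.

In the reactant, C1 carries the pyridine ring through the ring carbon next to nitrogen. C1 is also double-bonded to the methylene end C7 and singly bonded to C3, and C3 is joined by a trans double bond to C5. From C5 a tether of three atoms, a methylene, an oxygen and a second methylene, runs to C8, and C8 is double-bonded to the terminal carbon C4. Two bonds form, C5-C8 and C7-C4. C3-C1 rises to a double bond, while C5-C3, C1-C7 and C8-C4 each drop to a single bond. The product carries a six-membered carbocycle fused to a five-membered ring that contains the oxygen, and the pyridine ring stays on the remaining alkene. The transition state of this path has the trans shape.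

The forecaster reasoned that the alkene of C8 and C4 was unactivated and that the pyridyl group on C1 was only weakly withdrawing. It concluded that neither partner was strongly polarized. The closure was therefore expected to need a barrier of the kind an unactivated system demands. The intramolecular link should ease that barrier. The trans arrangement on a three-atom tether should raise it further, since that arrangement was thought to be the more awkward one. The forecaster argued that the tether should pull C5 and C8 close, so C5-C8 should be the more advanced bond. It expected C7-C4 to lag. The forecaster thought that the pyridyl group would support the allylic fragment left by C5-C8 forming (probably mistakenly, since the group sits on that fragment's middle carbon, where it can help little), and it judged that such support would reinforce the difference between the two bonds. At the saddle point, C5-C8 was expected to be the shorter of the two new contacts and C7-C4 the longer. The transition state was expected to be central.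

The calculation locates a saddle point between these structures with a single imaginary frequency of 445i cm-1. How far apart do the new partners stand there? The optimised structure has C5-C8 measuring 2.25 Å at the transition state. The forecast of 2.15 Å for C5-C8 came out 0.10 Å too short, which counts as a hit. Between the two terminal carbons, the same structure has C7-C4 measuring 2.28 Å. The forecast of 2.35 Å for C7-C4 came out 0.07 Å too long, which counts as a hit. Set side by side, C5-C8 at the transition state, 2.25 Å, and C7-C4, 2.28 Å, are about the same. The bonds of the finished ring appear with C5-C8 measuring 1.53 Å at the product end of the path and C7-C4 measuring 1.54 Å.

Distances are one measure of progress, and electron sharing is another. The charges are IAO charges and the bond orders are of Wiberg's kind, in the IAO basis, at B3LYP-D3(BJ)/def2-SVP. On this measure, the bond order of C7-C4 at the transition state, 0.35, is larger than that of C5-C8, 0.29. By bond order, the forecast that C5-C8 would be the more advanced bond does not hold. Expressed as progress, C5-C8 stands at 30% of its change in bond order at the transition state, and C7-C4 stands at 35% of its change in bond order. At the transition state, C7-C4 and C5-C8 are about equally far along. The two forming bonds have made 32% of their change in bond order on average at the transition state. The blind forecast that the transition state would be central does not hold: the transition state is early.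

The bonds of the starting alkenes appear at the same point with a C3-C1 bond order of 1.30 at the transition state, a C5-C3 bond order of 1.53 and a C1-C7 bond order of 1.48. The remaining one, in the terminal alkene, has a C8-C4 bond order of 1.55. Along the path the bonds change in one stage. In the motion across the saddle point, of the stretching of the two forming bonds in the imaginary mode, C5-C8 makes up 40%, and of the stretching of the two forming bonds in the imaginary mode, C7-C4 makes up 60%.

What remains is the energy of the step. The level is ωB97M-V/def2-TZVP//B3LYP-D3(BJ)/def2-SVP in the gas phase and the energies are given in free energy (harmonic, 1 M), unless something else is named; a barrier is counted from the reactant at its lowest located minimum. Between the two ends, the calculation arrives at a reaction energy in free energy (harmonic, 1 M) between the separate, relaxed molecules of the two sides at ωB97M-V/def2-TZVP//B3LYP-D3(BJ)/def2-SVP in the gas phase that comes to -32.1 kcal/mol. The way to the saddle point has a barrier of 26.9 kcal/mol in free energy (harmonic, 1 M) above the reactant at its lowest located minimum at ωB97M-V/def2-TZVP//B3LYP-D3(BJ)/def2-SVP in the gas phase. The blind forecast of 28.0 kcal/mol for the barrier in free energy (harmonic, 1 M) above the reactant at its lowest located minimum at ωB97M-V/def2-TZVP//B3LYP-D3(BJ)/def2-SVP in the gas phase came out 1.1 kcal/mol too high, which counts as a hit.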